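`CC(C)(C)[C:3]#[N+:7][CH-:9]/[CH:5]=[N:6]/C`

A tert-butyl group sits on C3 and a methyl group sits on N6, and these two atoms stand at opposite ends of the open chain drawn here: `CC(C)(C)[C:3]#[N+:7][CH-:9]/[CH:5]=[N:6]/C>>CC(C)(C)[c:3]1[n:6](C)[cH:5][cH:9][n:7]1`. As drawn, from left to right, this step is a ring closure of a C-imidoyl nitrile ylide to an imidazole.

C3 carries the tert-butyl group and a triple bond to N7, and it has no other substituent. N7 bears the formal positive charge and is joined to C9. C9 has one hydrogen and bears the formal negative charge. Next along the chain comes C5, which has one hydrogen and a double bond to N6. The imine nitrogen N6 has a lone methyl group as its other substituent. The reactant has no ring as drawn, and its chain of five atoms runs C3, N7, C9, C5, N6.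

The one new bond in the drawing is C3-N6, and it closes a five-membered ring of three carbons and two nitrogens. C3-N7 drops to a double bond. C5-N6 drops to a single bond. C9-C5 rises to a double bond. Both formal charges are gone from the drawn product. C3 now bears the tert-butyl group between the two ring nitrogens, and N6 bears its methyl group and two ring bonds.

The two barriers are taken from the reactant at its lowest located minimum; one level serves throughout, B3LYP-D3(BJ)/def2-SVP, for geometries and harmonic frequencies too; free energies are for an ideal gas at 1 atm, 298.15 K; in this class one molecule passes through the saddle point. Three terms lead from the electronic barrier to the free energy of activation: zero-point energy, thermal enthalpy, and minus the temperature times the entropy, each as a change. The correction of +0.9 kcal/mol carries this step's electronic barrier, 2.3 kcal/mol, to the barrier in free energy, 3.2 kcal/mol. +1.6 kcal/mol is the entropy term by itself: translation and nearly all rotation of the single molecule carry through to the saddle point unchanged. Over 77 counted steps of the class: a median correction of +0.6 kcal/mol, +0.1 kcal/mol to +1.2 kcal/mol for four in five; this step's correction lies inside that range. The rule to carry over: electronic barrier plus 0.6 kcal/mol gives the barrier in free energy, within 0.6 kcal/mol for at least four in five counted steps. This step's own sum, 2.9 kcal/mol, misses the computed 3.2 kcal/mol by 0.3 kcal/mol: inside the margin.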